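`O=c1o[cH:4][cH:2][cH:3][c:6]1C(F)(F)F.C1CC1[C:8]#[CH:5]>>O=C1O[C@H:4]2[CH:2]=[CH:3][C@:6]1(C(F)(F)F)[CH:5]=[C:8]2C1CC1`

`O=c1o[cH:4][cH:2][cH:3][c:6]1Cl.C1CC1[C:8]#[CH:5]>>O=C1O[C@H:4]2[CH:2]=[CH:3][C@:6]1(Cl)[CH:5]=[C:8]2C1CC1`

The pair shown is made of two reactions of a single class: from left to right as drawn, a Diels-Alder reaction of a 2-pyrone with an alkyne each time.

Both the trifluoromethyl member and the chloro member have the same partner on the left-hand side, an alkyne with a cyclopropyl ring on C8 and a hydrogen on C5. Each also has a six-membered pyrone ring, whose ring atoms, in order, are the carbonyl carbon, the ring oxygen, C4, C2, C3 and C6. The right-hand side of each member is one molecule in which C4 and C6 are linked by three bridges: the ring oxygen with the carbonyl carbon, C2 with C3, and C8 with C5. Two bonds are new on that side, for both members: C6-C5 forms between the ring carbon C6 and the alkyne carbon C5, and C4-C8 forms between the ring carbon C4 and the alkyne carbon C8. Gone from the right-hand side are the ring double bonds C6-C3 and C2-C4, each of which drops to a single bond, and the triple bond C5-C8, which drops to a double bond. C3-C2, single on the left-hand side, rises to a double bond. The one group changed from one member to the other is the group on C6: a trifluoromethyl group in the trifluoromethyl member, a chlorine atom in the chloro member. On each side it stands directly on C6, an atom whose bonds change. On the left-hand side C6 is a ring carbon bonded to the group, the carbonyl carbon and C3; on the right-hand side it has four neighbours, C5 among them.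

Reactants and products keep the structures optimised at B3LYP-D3(BJ)/def2-SVP, at whichever level their energy is computed; either member's reaction energy is a difference between the separate, relaxed molecules of the two sides: right-hand side less left-hand side; the reaction energies compared are electronic ones, for the gas phase; reaction energies are ranked with their signs, the more negative being the lower, and not ranked at 1.0 kcal/mol or less apart.

At B3LYP-D3(BJ)/def2-SVP the trifluoromethyl member shows a reaction energy of -37.8 kcal/mol, the chloro member one of -35.7 kcal/mol: the trifluoromethyl member is lower in reaction energy by 2.1 kcal/mol.

The trifluoromethyl member has a reaction energy of -30.5 kcal/mol at B3LYP-D3(BJ)/def2-TZVP, the chloro member one of -29.0 kcal/mol; the trifluoromethyl member's reaction energy is the lower of the two, by 1.5 kcal/mol.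

The difference, the chloro member's reaction energy less the trifluoromethyl member's, is itself a reaction energy: that of a formal exchange, the chloro member's reaction run forwards and the trifluoromethyl member's run backwards.

The trifluoromethyl member's reaction energy shifts by +7.3 kcal/mol between B3LYP-D3(BJ)/def2-SVP and B3LYP-D3(BJ)/def2-TZVP; the chloro member's shifts by +6.7 kcal/mol; that takes the difference from +2.1 kcal/mol to +1.5 kcal/mol: a change of 0.6 kcal/mol.

The count for this class covers 533 pairs built from 315 reactions: a pair's difference changes by a median of 0.5 kcal/mol, against 7.0 kcal/mol for a reaction energy alone, both as sizes; in eight pairs out of ten the change is 1.0 kcal/mol or less; for the 414 pairs that can be ranked at B3LYP-D3(BJ)/def2-SVP, the ranking at B3LYP-D3(BJ)/def2-TZVP is the same in 377, reversed in none and too close to call in 37; this pair is part of that count.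

Looking ahead to the next pair of this class, take the difference at B3LYP-D3(BJ)/def2-TZVP to be its value at B3LYP-D3(BJ)/def2-SVP: within 1.0 kcal/mol of that value eight times out of ten; the lower member stays the lower in 377 of 414 pairs that can be ranked; the 0.5 kcal/mol of a difference compares with 7.0 kcal/mol for a reaction energy on its own: at least double; the counts compare one setting with the other and give no verdict on either level.

This pair's own difference changes by 0.6 kcal/mol between the two settings, within the rule's 1.0 kcal/mol; at B3LYP-D3(BJ)/def2-SVP as at B3LYP-D3(BJ)/def2-TZVP, the lower reaction energy belongs to the trifluoromethyl member.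

How often such an estimate holds was counted on some computed cases of the class; for further cases it may hold less often.

B3LYP-D3(BJ)/def2-TZVP puts the reaction energies too high: on the same geometries ωB97M-V/def2-TZVP gives -40.3 kcal/mol for the trifluoromethyl member and -38.7 kcal/mol for the chloro member.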